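`CC[C:7](C(=O)OC)=[N+:1]=[N-:9].C[C:6]#[CH:8]`

What does replacing the methyl group on C6 by a chloro group do to the barrier and the transition state of `CC[C:7](C(=O)OC)=[N+:1]=[N-:9].C[C:6]#[CH:8]>>CC[C@:7]1(C(=O)OC)[N:1]=[N:9][C:6](C)=[CH:8]1`?

Two bonds have to be made, C7-C8 and N9-C6, and none has to be broken outright. In the drawn structures C7-N1 drops to a single bond, and the triple bond C8-C6 becomes a double bond. C7, N1, N9, C6 and C8 end up in a ring of five atoms, with the ethyl and ester groups both on C7 and a hydrogen on C8.

The group that is changed sits on C6, an atom that gains a bond. The other new bond starts at C8, the neighbour of C6, and reaches C7. The partner that carries the ester group stays the same in both reactions. This leaves three questions. How far does the barrier move? What happens at the transition state to N9-C6, the bond at the changed atom, and to C7-C8, one atom further off? And where does the step end?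

Take the barrier. The setting, unless another is named: electronic energy, ωB97M-V/def2-TZVP//B3LYP-D3(BJ)/def2-SVP, the gas phase, with a barrier measured from the separated molecules. In the calculation, going from the methyl member to the chloro member lowers the barrier in electronic energy above the separated molecules at ωB97M-V/def2-TZVP//B3LYP-D3(BJ)/def2-SVP in the gas phase by 1.1 kcal/mol, from 18.1 kcal/mol to 17.0 kcal/mol.

Now the two saddle points, where the reacting atoms form a ring of five atoms in each member and the carbonyl group on C7 is s-trans. The bond orders are of Wiberg's kind, in the IAO basis, at B3LYP-D3(BJ)/def2-SVP. As for their position on the path, the transition state is early in both members.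

The bond at the changed atom comes up for inspection now. The methyl member has lengths of 2.20 Å for C7-C8 and 2.28 Å for N9-C6 at the transition state of the methyl member, and the chloro member has lengths of 2.25 Å for C7-C8 and 2.29 Å for N9-C6 at the transition state of the chloro member. Side by side, the two members are about the same in the N9-C6 distance, the share of its change in bond order that C7-C8 has made and the share of its change in bond order that N9-C6 has made, all at the transition state.

The remaining distance is that of the other new bond. Here, C7-C8 at the transition state of the methyl member, 2.20 Å, is shorter than that bond at the transition state of the chloro member, 2.25 Å.

What about the products, with the ring closed and the group still on C6? For the whole step, the reaction energy in electronic energy between the separate, relaxed molecules of the two sides at ωB97M-V/def2-TZVP//B3LYP-D3(BJ)/def2-SVP in the gas phase for the methyl member, -48.6 kcal/mol, is higher than that for the chloro member, -53.9 kcal/mol.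

One look back at the barrier remains: the barrier in electronic energy above the separated molecules at B3LYP-D3(BJ)/def2-SVP in the gas phase for the methyl member, 14.5 kcal/mol, and that for the chloro member, 13.9 kcal/mol, are about the same.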